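Bonds to make and break, read off `c1ccc([CH:3]=[N+:1]=[N-:6])cc1.N#CC[C:7]#[CH:9]>>N#CC[C:7]1=[CH:9][C@H:3](c2ccccc2)[N:1]=[N:6]1`: C3-C9 forms and N6-C7 forms. Nothing is drawn as breaking outright, but C3-N1 drops to a single bond and the triple bond C9-C7 drops to a double bond.

The first molecule is phenyldiazomethane. C3 carries one hydrogen and a phenyl ring and is joined to N1, the middle nitrogen with the formal plus charge; N6 is the end nitrogen with the formal minus charge. The second molecule is a terminal alkyne with a nitrile at its far end. C9 carries the alkyne hydrogen. C7 carries a methylene group, and the cyano group sits on that methylene, one carbon away from the reacting atoms.

The product has a new ring of five atoms: C3, N1, N6, C7 and C9. C3 is now a saturated stereocentre bearing its hydrogen and phenyl ring, N1 and N6 are neutral and doubly bonded to each other, and C7 and C9 hold the double bond of the ring.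

We have computed 48 reactions of this reaction's class ourselves and counted them into a card (a summary in numbers, counted over reactions of one class); as drawn, each of them is a 1,3-dipolar cycloaddition of a diazo compound to an alkyne; without exception they pair a diazo compound with a terminal alkyne; for each the path counted is the one that bonds the substituted carbon of the alkyne to the nitrogen end of the dipole. The card's reactions differ from one another in the group on the diazo carbon and the group on the triple bond; in all else that is drawn they are alike. The setting: electronic energy, ωB97M-V/def2-TZVP//B3LYP-D3(BJ)/def2-SVP, the gas phase; a barrier is measured from the separated molecules. The barriers on the card centre on a median of 15.1 kcal/mol and, for eight of ten, stay between 11.1 kcal/mol and 18.4 kcal/mol. The card's test on itself: each member is left out in turn and given the median of the others; the mean absolute error is 2.2 kcal/mol, and 44% of the estimates lie within two kcal/mol. Made without this reaction, the estimate is 15.2 kcal/mol. This reaction's barrier from the calculation itself is 14.2 kcal/mol. That lies inside the span of the card's middle eight tenths. The estimate is 1.0 kcal/mol too high; this miss is smaller than the card's mean error, 2.2 kcal/mol. At the saddle point, eight of ten of the card's reactions show C3-C9 at 2.15 Å to 2.25 Å; estimate 2.21 Å, calculation 2.23 Å; eight of ten of the card's reactions show N6-C7 at 2.30 Å to 2.54 Å; estimate 2.39 Å, calculation 2.31 Å.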